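Notes to self on this pair. Start with what is drawn. `C=C[C:3]#[N+:6][O-:2]` has the chain C3, N6, O2, with a vinyl group on C3, the formal positive charge on N6 and the formal negative charge on O2. `O=C1CC[CH:5]=[C:8]1Br` is a five-membered ring with one double bond, between C5 and C8. C8 bears the bromine and is joined to the ring carbonyl carbon. C5 bears a hydrogen and is joined to a ring methylene. So the two alkene carbons differ: one has bromine and the carbonyl next door, the other has neither.

The two ends of the chain, C3 and O2, have to reach the two alkene carbons, and there are two ways to pair them. On path 1, C3-C5 forms and O2-C8 forms. The labelled scheme is `C=C[C:3]#[N+:6][O-:2].O=C1CC[CH:5]=[C:8]1Br>>C=C[C:3]1=[N:6][O:2][C@:8]2(Br)C(=O)CC[C@H:5]12`. On path 2, C3-C8 forms and O2-C5 forms. Its scheme is `C=C[C:3]#[N+:6][O-:2].O=C1CC[CH:5]=[C:8]1Br>>C=C[C:3]1=[N:6][O:2][C@H:5]2CCC(=O)[C@@:8]12Br`. Bromine stays on C8 either way, and C5-C8 drops to a single bond and C3-N6 from a triple to a double bond on both paths. The products, `C=C[C:3]1=[N:6][O:2][C@:8]2(Br)C(=O)CC[C@H:5]12` and `C=C[C:3]1=[N:6][O:2][C@H:5]2CCC(=O)[C@@:8]12Br`, each carry a new five-membered ring holding C3, N6 and O2, fused to the old ring. On path 1 the bromine-bearing carbon ends up bonded to O2, on path 2 to C3. At the transition state the reacting atoms form a ring of five atoms on both paths.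

The forecaster reasoned that the orbitals of the enone alone would favour path 2, with O2 on C5 and C3 on C8. The forecaster argued that the carbon-carbon bond would be the more advanced of the two new bonds. The forecaster judged that bromine on C8 would count against path 2, with that bond forming at an already substituted carbon. Path 1 would send the small oxygen end to C8 and would leave the carbon-carbon bond to C5, a simple methine. The forecaster expected that path 1 would have the lower barrier, by a margin trimmed by the orbital bias.

Barriers are counted from the separated molecules; unless something else is named they are given in electronic energy, in the gas phase, at ωB97M-V/def2-TZVP//B3LYP-D3(BJ)/def2-SVP. Now the two barriers. The blind forecast that path 1 would have the lower barrier does not hold: the barrier in electronic energy above the separated molecules at ωB97M-V/def2-TZVP//B3LYP-D3(BJ)/def2-SVP in the gas phase on path 1, 14.1 kcal/mol, is higher than that on path 2, 11.3 kcal/mol. As for the size of the gap, the blind forecast of 2.0 kcal/mol for the gap by which path 1 would lie below the other, both barriers taken in electronic energy above the separated molecules at ωB97M-V/def2-TZVP//B3LYP-D3(BJ)/def2-SVP in the gas phase, came out 4.8 kcal/mol too large. Path 2 is favoured over path 1, of the paths computed, and the barrier in electronic energy above the separated molecules at ωB97M-V/def2-TZVP//B3LYP-D3(BJ)/def2-SVP in the gas phase of path 1 lies 2.8 kcal/mol above that of path 2.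

Next, the two products. The reaction energy in electronic energy between the separate, relaxed molecules of the two sides at ωB97M-V/def2-TZVP//B3LYP-D3(BJ)/def2-SVP in the gas phase on path 2, -45.6 kcal/mol, and that on path 1, -44.9 kcal/mol, are about the same. The method used for the geometries gives its own pair of barriers. The barrier in electronic energy above the separated molecules at B3LYP-D3(BJ)/def2-SVP in the gas phase on path 1, 8.3 kcal/mol, is higher than that on path 2, 6.9 kcal/mol.

Now the transition states themselves. Charges are IAO charges and bond orders are Wiberg bond orders in the IAO basis, at B3LYP-D3(BJ)/def2-SVP. The transition state is early in both paths. Bond by bond, C3-C5 has made 35% of its change in bond order at the transition state of path 1, and O2-C8 has made 17% of its change in bond order. At the transition state of path 1, C3-C5 is further along than O2-C8. For the other pairing, C3-C8 has made 30% of its change in bond order at the transition state of path 2, and O2-C5 has made 32% of its change in bond order. O2-C5 and C3-C8 are about equally far along at the transition state of path 2.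

Which charges sit on the reacting atoms? Start with the chain end that carries oxygen. The charge on O2 at the transition state of path 2, -0.31 e, is more negative than that at the transition state of path 1, -0.28 e. On the ring carbons, path 1 shows a charge of -0.13 e on C5 at the transition state of path 1 and a charge of -0.11 e on C8. Path 2 shows a charge of -0.05 e on C5 at the transition state of path 2 and a charge of -0.16 e on C8. That leaves the carbon with the vinyl group. The charge on C3 at the transition state of path 1, 0.03 e, is more negative than that at the transition state of path 2, 0.07 e. Does the barrier go along with that charge? In this pair the lower barrier in electronic energy above the separated molecules at ωB97M-V/def2-TZVP//B3LYP-D3(BJ)/def2-SVP in the gas phase goes with the more positive charge on C3 at the transition state.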